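I start with the two molecules as drawn, `[CH:8]#[N+:3][CH2-:6]` and `CC(=O)[C:9](C)=[CH2:4]`. In the small one, N3 stands between two carbon ends. C8 carries one hydrogen and is drawn with a triple bond to N3. C6 is a methylene end with the formal negative charge, and N3 bears the positive one. In the other molecule, C4 is an open methylene end of the double bond. C9 is its neighbour, and it carries a methyl group and the acetyl group.

Now the product, `CC(=O)[C@:9]1(C)[CH:8]=[N:3][CH2:6][CH2:4]1`. C8-C9 forms. C6-C4 forms. That gives a five-membered ring, and C9 in it has four carbon neighbours. C9-C4 drops to a single bond, and C8-N3 drops from a triple to a double bond. The formal charges are gone.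

The saddle point that joins the two sides has the acetyl carbonyl group s-trans to the reacting C9-C4 double bond. Its structure, and the minima on both sides, were optimised at B3LYP-D3(BJ)/def2-SVP. All other levels take these structures over as they are.

How high is the barrier of this step? What does each level say about it? I need a convention for the energies before I go on: unless something else is named, an energy here is an electronic energy at B3LYP-D3(BJ)/def2-SVP in the gas phase, and a barrier is counted from the separated molecules.

I begin with the level of the geometries themselves. For the climb the calculation gives a 1.1 kcal/mol barrier in electronic energy above the separated molecules at B3LYP-D3(BJ)/def2-SVP in the gas phase. The other side of the step lies at a reaction energy of -66.3 kcal/mol in electronic energy between the separate, relaxed molecules of the two sides at B3LYP-D3(BJ)/def2-SVP in the gas phase.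

Next level. On the same structures I find a 4.1 kcal/mol barrier in electronic energy above the separated molecules at M06-2X/def2-TZVP//B3LYP-D3(BJ)/def2-SVP in the gas phase. As for the shift, going from B3LYP-D3(BJ)/def2-SVP to M06-2X/def2-TZVP//B3LYP-D3(BJ)/def2-SVP, in electronic energy in the gas phase, raises the barrier, counted from the separated molecules, by 3.0 kcal/mol. For the whole step this level has a reaction energy of -69.4 kcal/mol in electronic energy between the separate, relaxed molecules of the two sides at M06-2X/def2-TZVP//B3LYP-D3(BJ)/def2-SVP in the gas phase.

Third level. The step comes with a reaction energy of -71.3 kcal/mol in electronic energy between the separate, relaxed molecules of the two sides at ωB97X-D/def2-TZVP//B3LYP-D3(BJ)/def2-SVP in the gas phase. The climb comes out as a 5.2 kcal/mol barrier in electronic energy above the separated molecules at ωB97X-D/def2-TZVP//B3LYP-D3(BJ)/def2-SVP in the gas phase. Against the starting level, going from B3LYP-D3(BJ)/def2-SVP to ωB97X-D/def2-TZVP//B3LYP-D3(BJ)/def2-SVP, in electronic energy in the gas phase, raises the barrier, counted from the separated molecules, by 4.1 kcal/mol.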